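Let us begin with what the forecaster could see, and what it could not. It had the two structures in front of it, along with the bonds that change, and it had no number from the calculation. We put the same drawing on the board: `COC(=O)[C:8]([C:2](C)=[CH2:4])=[CH2:3].FC(F)(F)[CH:1]=[O:5]>>COC(=O)[C:8]1=[C:2](C)[CH2:4][C@@H:1](C(F)(F)F)[O:5][CH2:3]1`. The step drawn here, read from left to right, is a hetero-Diels-Alder reaction of a diene with a heterodienophile. Partner A is `[CH2:4]=[C:2](C)[C:8](=[CH2:3])C(=O)OC`, which bears C2, C3, C4 and C8, and partner B is `[O:5]=[CH:1]C(F)(F)F`, which bears C1 and O5.

We read the labels off the drawing. In partner A, C8 carries the ester group and C2 carries the methyl group, and the two methylene ends are C3, on C8, and C4, on C2. In partner B, C1 carries the trifluoromethyl group and is doubly bonded to O5. Two bonds form, C4-C1 and C3-O5. C4-C2, C8-C3 and C1-O5 each drop to a single bond, and C2-C8 rises to a double bond. So a ring of six atoms closes: C1, C4, C2, C8, C3 and O5.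

Now the forecaster's reasoning. The forecaster reasoned that the trifluoromethyl group would make C1 very electrophilic. It reasoned that the methyl group on C2 should make C4 the more electron-rich end of the diene. It argued that the ester group on C8 should drain density from C3. The forecaster inferred that C4-C1 should be substantially advanced at the transition state. It inferred that C3-O5 should lag and stay long, with a less nucleophilic oxygen joining a deactivated terminus. For the barrier, the forecaster thought of a neutral diene meeting an activated aldehyde with no catalyst. It reasoned that such a pair should pay for lost translational and rotational entropy. It reasoned that the diene should also pay for reaching its reactive conformation and should offer only modest donor strength. The forecaster judged that these costs would set the free-energy barrier. The forecaster pictured one bond well formed and the other loosely formed, and it concluded that the transition state would be central.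

Now we go to the calculation and take the geometry first. It locates a saddle point with a single imaginary frequency of 426i cm-1, and along the path the bonds change in one stage. At the carbon end of the new ring, the optimised structure has C4-C1 at 2.12 Å at the transition state. The forecast of 2.05 Å for C4-C1 is 0.07 Å shorter than the calculated value and counts as a hit. At the oxygen end, the same structure has C3-O5 at 2.10 Å. The forecast of 2.40 Å for C3-O5 is 0.30 Å longer than the calculated value.

We turn from lengths to electrons. Bond orders are Wiberg bond orders in the IAO basis and charges are IAO charges, at B3LYP-D3(BJ)/def2-SVP. Across the two new contacts the calculation shows C4-C1 with a bond order of 0.41 at the transition state and C3-O5 with a bond order of 0.30. Around the diene carbons we read C2-C8 with a bond order of 1.27, C4-C2 with a bond order of 1.45 and C8-C3 with a bond order of 1.49. In the carbonyl unit stands C1-O5 with a bond order of 1.51. How far have the new bonds come? C4-C1 has made 41% of its change in bond order, and C3-O5 has made 31% of its change in bond order. The two forming bonds have made 36% of their change in bond order on average. As to where the saddle point sits on the path, the blind forecast that the transition state would be central does not hold: the transition state is early.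

Next we ask how the two partners meet. On the frontier orbitals, the gap from the HOMO of partner B to the LUMO of partner A at B3LYP-D3(BJ)/def2-SVP, 6.8 eV, is larger than the gap from the HOMO of partner A to the LUMO of partner B at B3LYP-D3(BJ)/def2-SVP, 4.6 eV. Taking each partner as a whole, partner A has given up 0.25 e of charge at the transition state, and partner B has taken up 0.25 e of charge at the transition state.

Now the energies. The setting, unless another is named: free energy (low modes after Grimme, 1 M), ωB97M-V/def2-TZVP//B3LYP-D3(BJ)/def2-SVP, the gas phase, with a barrier measured from the separated molecules. Splitting the saddle point into its two distorted partners, we find that the 19.3 kcal/mol of electronic energy to distort partner A, the 11.9 kcal/mol of electronic energy to distort partner B and the electronic interaction energy of -24.0 kcal/mol between them add up to the barrier of 7.2 kcal/mol in electronic energy above the separated molecules at B3LYP-D3(BJ)/def2-SVP in the gas phase. One check on the surroundings: going from the gas phase to the SMD (solvation model based on density) continuum model of acetonitrile at B3LYP-D3(BJ)/def2-SVP, in electronic energy, moves the barrier, counted from the separated molecules, by 0.2 kcal/mol: the two values count as about the same. Beyond the saddle point lies a reaction energy that comes to -23.4 kcal/mol in free energy (low modes after Grimme, 1 M) between the separate, relaxed molecules of the two sides at ωB97M-V/def2-TZVP//B3LYP-D3(BJ)/def2-SVP in the gas phase. The last height to settle is the barrier itself. One set of structures, the saddle point and the minima on both sides as optimised at B3LYP-D3(BJ)/def2-SVP, gives a barrier in free energy (low modes after Grimme, 1 M) above the separated molecules in the gas phase of 21.2 kcal/mol at B3LYP-D3(BJ)/def2-SVP, 20.7 kcal/mol at B3LYP-D3(BJ)/6-31G(d), 23.1 kcal/mol at PBE0-D3(BJ)/def2-TZVP, 25.1 kcal/mol at ωB97X-D/def2-SVP and 27.6 kcal/mol at ωB97M-V/def2-TZVP. The blind forecast of 27.0 kcal/mol for the barrier in free energy (low modes after Grimme, 1 M) above the separated molecules at ωB97M-V/def2-TZVP//B3LYP-D3(BJ)/def2-SVP in the gas phase lies 0.6 kcal/mol under the calculated value and counts as a hit.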